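Start with the bonds that have to be made and broken, and read their labels off the step itself: `O=[C:9]([N:5]=[N+:8]=[N-:3])[C:7]1(C2CCC2)CCC1>>[N:3]#[N:8].O=[C:9]=[N:5][C:7]1(C2CCC2)CCC1`. The step drawn here, read from left to right, is a Curtius rearrangement. You need one new bond, C7-N5, and two bonds break, C7-C9 and N5-N8. What stands on the left? One molecule, the acyl azide `[N-:3]=[N+:8]=[N:5][C:9](=O)[C:7]1(C2CCC2)CCC1`. Its carbonyl carbon C9 carries the oxygen, the ring carbon C7 and N5 of the azide chain, which runs N5, N8, N3. Formal charges stand on that chain, plus on N8 and minus on N3. What does C7 carry? It has no hydrogen: its bonds go to C9, to two ring methylene carbons and to a carbon of a second ring. Each of the two carbon rings in this molecule has four members, and a single bond joins them. And on the right? Two molecules, neither with a formal charge. One is dinitrogen, `[N:3]#[N:8]`, with N8-N3 as its triple bond. The other is the isocyanate `O=[C:9]=[N:5][C:7]1(C2CCC2)CCC1`, where the atoms run oxygen, C9, N5, C7. C9-N5 rises to a double bond.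

One set of geometries, optimised at B3LYP-D3(BJ)/def2-SVP, serves both levels; each reaction energy is taken between the separate, relaxed molecules of the two sides; the comparison is of electronic energies in the gas phase. This step's reaction energy reads -46.2 kcal/mol at B3LYP-D3(BJ)/def2-SVP and -55.2 kcal/mol at ωB97M-V/def2-TZVP; that is a shift of -9.0 kcal/mol. In this class, with 224 steps counted, the median shift is -9.1 kcal/mol, with eight of ten between -9.6 kcal/mol and -8.6 kcal/mol; this step, one of those counted, lies inside that span. With a further step of this class in hand, take 9.1 kcal/mol off its reaction energy at B3LYP-D3(BJ)/def2-SVP to estimate the one at ωB97M-V/def2-TZVP, usually to within 0.5 kcal/mol (how far that span reaches from its median); the margin tells how well the one level can stand in for the other in this class, not how accurate either is. Worked on this step, -46.2 kcal/mol less 9.1 kcal/mol makes -55.3 kcal/mol, where ωB97M-V/def2-TZVP gives -55.2 kcal/mol; the two values lie 0.1 kcal/mol apart, inside the margin.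

How often such an estimate holds was counted on some computed cases of the class; for further cases it may hold less often.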